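`c1c(C2CC2)[c:10]([O:8][CH2:6][CH:5]=[CH2:7])[cH:3][cH:9][cH:11]1`

Two bonds carry this step. C3-C7 forms and O8-C6 breaks. I start from `C=CCOc1ccccc1C1CC1`, labelled `c1c(C2CC2)[c:10]([O:8][CH2:6][CH:5]=[CH2:7])[cH:3][cH:9][cH:11]1`. The allyl group hangs on O8 through C6. C5 stands in the middle of it, and C7 is its free methylene end. O8 sits on the ring carbon C10. One neighbour of C10 carries the cyclopropyl group. The other neighbour is C3, which carries a hydrogen. That is where C7 has to arrive.

Now I follow the rest of the drawing. C10-O8 rises to a double bond, and the product has a ketone there. C6-C5 rises to a double bond. C5-C7 drops to a single bond. The allyl group ends up turned round: bound through C7, free at C6. C3 becomes a carbon with four single bonds in `C=CC[C@@H]1C=CC=C(C2CC2)C1=O`, and the six-membered carbon ring is now drawn as a dienone.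

At the saddle point I count the atoms that pass the bonds along: C3, C10, O8, C6, C5, C7. Six of the eight labelled atoms form a ring there, and its shape is a boat. The C9-C11 bond also changes, and it lies outside that ring.

The geometries come from B3LYP-D3(BJ)/def2-SVP: the saddle point and the minima on both sides. Every other level is a single point on those structures.

What do I want to know? How high is the barrier at the level that found the geometries? What do the other levels make of the same saddle point? What does each of them give for the reaction energy? How far does each one stand from the geometry's own level?

I fix the convention: what follows is electronic energy at B3LYP-D3(BJ)/def2-SVP in the gas phase wherever nothing else is named, with each barrier counted from the reactant at its lowest located minimum.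

Barriers come next, level by level, and the barrier in electronic energy above the reactant at its lowest located minimum in the gas phase, always with the saddle point and the minima on both sides as optimised at B3LYP-D3(BJ)/def2-SVP, comes to 35.9 kcal/mol at B3LYP-D3(BJ)/def2-SVP, 39.2 kcal/mol at B3LYP/def2-SVP, 34.1 kcal/mol at B3LYP-D3(BJ)/6-31G(d), 41.6 kcal/mol at ωB97X-D/6-311+G(d,p), 44.9 kcal/mol at ωB97X-D/def2-SVP and 43.0 kcal/mol at ωB97X-D/def2-TZVP.

Then the two sides of the reaction. At the geometry's own level I find a reaction energy of 9.0 kcal/mol in electronic energy between the separate, relaxed molecules of the two sides at B3LYP-D3(BJ)/def2-SVP in the gas phase. Next in line is a reaction energy of 9.0 kcal/mol in electronic energy between the separate, relaxed molecules of the two sides at B3LYP/def2-SVP//B3LYP-D3(BJ)/def2-SVP in the gas phase. The following basis set yields a reaction energy of 7.9 kcal/mol in electronic energy between the separate, relaxed molecules of the two sides at B3LYP-D3(BJ)/6-31G(d)//B3LYP-D3(BJ)/def2-SVP in the gas phase. Turning to the other family, I get a reaction energy of 6.1 kcal/mol in electronic energy between the separate, relaxed molecules of the two sides at ωB97X-D/6-311+G(d,p)//B3LYP-D3(BJ)/def2-SVP in the gas phase. After it stands a reaction energy of 8.2 kcal/mol in electronic energy between the separate, relaxed molecules of the two sides at ωB97X-D/def2-SVP//B3LYP-D3(BJ)/def2-SVP in the gas phase. The list closes with a reaction energy of 7.5 kcal/mol in electronic energy between the separate, relaxed molecules of the two sides at ωB97X-D/def2-TZVP//B3LYP-D3(BJ)/def2-SVP in the gas phase.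

Now the shifts, in the same order. Set against B3LYP-D3(BJ)/def2-SVP, B3LYP/def2-SVP//B3LYP-D3(BJ)/def2-SVP raises the barrier, counted from the reactant at its lowest located minimum, by 3.3 kcal/mol, both in electronic energy in the gas phase. Set against B3LYP-D3(BJ)/def2-SVP, B3LYP-D3(BJ)/6-31G(d)//B3LYP-D3(BJ)/def2-SVP lowers the barrier, counted from the reactant at its lowest located minimum, by 1.8 kcal/mol, both in electronic energy in the gas phase. Set against B3LYP-D3(BJ)/def2-SVP, ωB97X-D/6-311+G(d,p)//B3LYP-D3(BJ)/def2-SVP raises the barrier, counted from the reactant at its lowest located minimum, by 5.7 kcal/mol, both in electronic energy in the gas phase. Set against B3LYP-D3(BJ)/def2-SVP, ωB97X-D/def2-SVP//B3LYP-D3(BJ)/def2-SVP raises the barrier, counted from the reactant at its lowest located minimum, by 9.0 kcal/mol, both in electronic energy in the gas phase. Set against B3LYP-D3(BJ)/def2-SVP, ωB97X-D/def2-TZVP//B3LYP-D3(BJ)/def2-SVP raises the barrier, counted from the reactant at its lowest located minimum, by 7.1 kcal/mol, both in electronic energy in the gas phase.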